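A: Take the groups on the reacting carbons in `C1CC1/[CH:9]=[CH:4]/COC/[CH:1]=[CH:3]/[CH:5]=[CH2:7]>>C1CC1[C@@H:9]1[CH2:7][CH:5]=[CH:3][C@H:1]2COC[C@H:4]21`. C9 carries a cyclopropyl ring and one hydrogen, and C4, its partner in the alkene, carries one hydrogen and a methylene group.

B: And where does that methylene group lead?

A: To an ether oxygen and on to another methylene group, which is bonded to C1. C1 is one end of a diene that runs C1, C3, C5, C7, and C7 is a terminal methylene carbon.

B: So one chain links the alkene to the diene. What lies along it?

A: Three atoms between C1 and C4: methylene, oxygen, methylene. Both C9-C4 and C3-C1 are drawn trans.

B: Which new bonds does the drawn product require?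

A: There are two, C1-C4 and C7-C9. C1-C4 closes a five-membered ring of C1, C4, a methylene carbon, the oxygen and the other methylene carbon. C7-C9 closes a six-membered ring of C1, C3, C5, C7, C9 and C4.

B: What do the two rings share?

A: They share C1-C4, and the oxygen stands two atoms away from each of those carbons. In the six-membered ring, C7 is now a methylene carbon between C9 and C5.

B: And the cyclopropyl ring?

A: It remains on C9, and none of its bonds is among those that change. The product is drawn with stereocentres at C1, C4 and C9.

B: How high is the climb to this closure?

A: Energies are electronic, at B3LYP-D3(BJ)/def2-SVP; the barrier is counted from the minimum at the reactant end of the path; each number in a solvent rests on single points at the gas-phase geometries and is set against the gas phase; 0.5 kcal/mol or less counts as about the same. For the closure at C1-C4 and C7-C9, the calculation gives a barrier of 21.3 kcal/mol in the gas phase.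

B: For acetonitrile, the conductor-like model raises the barrier by 0.1 kcal/mol; SMD raises it by 0.6 kcal/mol: the first counts as about the same as in the gas phase.

A: For toluene, the conductor-like model leaves the barrier unchanged to the tenth of a kcal/mol; SMD raises it by 0.4 kcal/mol: both count as about the same as in the gas phase.

B: In the conductor-like model the barrier comes out about the same in acetonitrile and in toluene: 0.1 kcal/mol apart.

A: Charges are IAO charges.

B: The labelled atoms are C1, C3, C5 and C7 of the diene and C4 and C9 of the alkene: C7-C9 and C1-C4 form, C5-C3 rises to a double bond, and C7-C5, C3-C1 and C9-C4 drop to single bonds.

A: At the transition state the labelled atoms bear about as much charge, signs aside, as at the reactant end of the path.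

B: Take 100 steps computed alike whose labelled atoms bear about as much charge, signs aside, at the transition state: acetonitrile in the conductor-like model lowers the barrier in 51 of them, leaves it about the same in 33 and raises it in 16; this step is among the 33 with about the same barrier; in SMD acetonitrile raises this step's barrier.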